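`C[C@@H:8]1[C:3](c2ccoc2)=[CH:4][CH2:2][S:9]1(=O)=O`

Study note, for later. Read the substituents before anything else. The starting molecule has a five-membered ring. C8 carries a methyl group and is bonded to S9, the sulfone sulfur with its two oxygens. C2 is a plain methylene, also bonded to S9, and it sits on the other side of the sulfur. C3 carries a furyl group, joined through a carbon of the furan ring, and it is double-bonded to C4, which bears one hydrogen. So the methyl group sits on a reacting carbon right beside sulfur, and the furyl group sits on the ring's alkene.

The step as drawn: `C[C@@H:8]1[C:3](c2ccoc2)=[CH:4][CH2:2][S:9]1(=O)=O>>C/[CH:8]=[C:3](\c1ccoc1)[CH:4]=[CH2:2].O=[S:9]=O`.

The step drawn here, read from left to right, is a cheletropic loss of sulfur dioxide from a 3-sulfolene to a diene.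

Reading the two sides against each other: C8-S9 breaks and C2-S9 breaks, so S9 leaves with its two oxygens. C8-C3 rises to a double bond, C4-C2 rises to a double bond, and C3-C4 drops to a single bond. In the drawn product C8 keeps its methyl group, C2 is a methylene end, and the furyl group stays on C3, an inner carbon of the diene. No bond of the furan ring changes in the drawn reaction.

Now what one would expect from these structures alone. The forecaster reasoned that no radicals or charges would need to develop, since the sulfur would leave as closed-shell sulfur dioxide. A single transition state should then do the whole job, with one stage and no intermediate. The two breaking bonds were not thought equivalent. The forecaster judged the bond from the more substituted carbon to sulfur to be the weaker one. It reasoned that partial positive or radical character would be better tolerated at C8 than at C2. The forecaster expected C8-S9 to lengthen ahead of C2-S9 along the path.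

On the position of the top, the forecaster argued that the loss would be electronically uphill, since two bonds to sulfur would be traded for one additional pi bond and the freed sulfur dioxide. The forecaster concluded that the transition state would be central. For the height, the furyl group should help stabilize the emerging pi system, and the methyl group should weaken its carbon-sulfur bond. The forecaster reasoned that both would hold the barrier down, though it still expected a barrier of real height for this kind of extrusion.

Now turn to the calculation: unless something else is named, an energy here is an electronic energy at B3LYP-D3(BJ)/def2-SVP in the gas phase, and a barrier is counted from the minimum at the reactant end of the path. Likewise, the bond orders are of Wiberg's kind, in the IAO basis and the charges are IAO charges.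

Follow the path from the reactant end, and the thing to find is the top. Where does the transition state lie? The transition state lies at 45% of the stretch of the path in which the bonds change. The thing to look at there is what S9 keeps of its two bonds to carbon. At 45% of the stretch of the path in which the bonds change the electronic energy at B3LYP-D3(BJ)/def2-SVP in the gas phase is 21.3 kcal/mol above the minimum at the reactant end of the path, with C8-S9 at 2.16 Å (bond order 0.43), C2-S9 at 2.42 Å (0.29). The blind forecast that the transition state would be central holds: judged by how far the bond changes have come, the transition state is central.

How high is that top? The climb comes out as a barrier in electronic energy above the minimum at the reactant end of the path at B3LYP-D3(BJ)/def2-SVP in the gas phase that comes to 21.3 kcal/mol. Right beside it stands a barrier in electronic energy above the minimum at the reactant end of the path at ωB97M-V/def2-TZVP//B3LYP-D3(BJ)/def2-SVP in the gas phase that comes to 34.4 kcal/mol. On the height of the climb, the blind forecast of 31.0 kcal/mol for the barrier in electronic energy above the minimum at the reactant end of the path at B3LYP-D3(BJ)/def2-SVP in the gas phase came out 9.7 kcal/mol too high.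

Do the two carbon-sulfur bonds change together or one after the other? C2-S9 reaches half of its change at 38% of the stretch of the path in which the bonds change, and C8-S9 reaches half of its change at 49% of that stretch. At the transition state, C2-S9 is further along than C8-S9. The blind forecast that C8-S9 would change before C2-S9 along the path is one that the numbers lean against: they put C2-S9 ahead, though not by enough on every measure for a firm call.

As for the shape of the whole path, the forecast that the path would run in one stage holds: the path runs in one stage.

Past the top, the thing to look at is what still links S9 to its two carbons.

At 97% of the stretch of the path in which the bonds change the electronic energy at B3LYP-D3(BJ)/def2-SVP in the gas phase is 9.3 kcal/mol above the minimum at the reactant end of the path, with C8-S9 at 2.66 Å (bond order 0.10), C2-S9 at 3.06 Å (0.03). The point at 97% of that stretch is not the path's end: its energy stands 6.0 kcal/mol above the minimum at the product end of the path. Overall, the calculation gives a reaction energy in electronic energy between the minima at the two ends of the path at B3LYP-D3(BJ)/def2-SVP in the gas phase that comes to 3.3 kcal/mol. B3LYP-D3(BJ)/def2-SVP puts this step's reaction energy too low: on the same geometries ωB97M-V/def2-TZVP gives +14.9 kcal/mol.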